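`C[C:5](=O)[O:9]/[CH:8]=[C:6](/c1ccccn1)[C:1](C)=[O:4]`

Two bonds have to be made and broken at the acetyl carbon C5: O4-C5 forms and O9-C5 breaks, in the same step. The reactant is `CC(=O)O/C=C(\C(C)=O)c1ccccn1`, with the reacting atoms labelled `C[C:5](=O)[O:9]/[CH:8]=[C:6](/c1ccccn1)[C:1](C)=[O:4]`. In it, C5 carries a methyl group and a carbonyl oxygen, and it is bonded through O9 to C8, a carbon that bears one hydrogen. C8 is doubly bonded to C6. C6 has two further substituents. One is a pyridine ring, attached through the ring carbon next to the ring nitrogen. The other is C1, the carbonyl carbon of a ketone, which carries a methyl group and whose oxygen is O4. The two oxygens O9 and O4 stand at the two ends of a chain of five atoms, O9, C8, C6, C1 and O4, and the acetyl group passes from one end of this chain to the other. The pyridine ring is a six-membered ring with one nitrogen, and none of its bonds stands among those that change.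

Along the chain, the drawn bonds are redistributed: C1-C6 rises to a double bond, C8-O9 rises to a double bond, O4-C1 drops to a single bond and C6-C8 drops to a single bond. The product is `CC(=O)O/C(C)=C(\C=O)c1ccccn1`, labelled `C[C:5](=O)[O:4]/[C:1](C)=[C:6](/c1ccccn1)[CH:8]=[O:9]`. The acetyl group now sits on O4, which is attached to C1. The methyl group stays on C1, and the pyridine ring stays on C6. C8 keeps its hydrogen and, with O9 as its carbonyl oxygen, is the carbon of a formyl group on C6.

35 reactions that we have computed ourselves make up a card of this reaction's class: each, as drawn, a 1,5-shift of an acyl group between the two oxygens of an enol ester of a 1,3-dicarbonyl compound, each with a path that joins its two ends; all of them start from an enol formate, acetate or other ester formed at the acetyl group of a 1,3-diketone, or an enol acetate formed at the formyl group of a 3-oxoaldehyde, and have 14 to 23 non-hydrogen atoms in all; the card was counted without this reaction, of which the same holds. A barrier counts from the minimum at the reactant end of the path; all energies are electronic, at ωB97M-V/def2-TZVP//B3LYP-D3(BJ)/def2-SVP in the gas phase. From 12.4 kcal/mol to 16.6 kcal/mol run the middle eight tenths of the card's barriers; their median, 14.5 kcal/mol, is what the card estimates for this reaction. With each member left out in turn, the median of the others misses its barrier by 1.1 kcal/mol on the mean and comes within two kcal/mol for 77% of them. Computed for this reaction itself, the barrier is 14.5 kcal/mol. This barrier lies inside the span in which eight of ten of the card's barriers lie. The estimate came out exactly right, to the tenth; the card's mean error is 1.1 kcal/mol. At the saddle point, O4-C5: between 1.67 Å and 1.78 Å in eight of ten of the card's reactions, 1.75 Å in their median, which is the estimate, 1.74 Å in the calculation, 0.01 Å apart; O9-C5: between 1.68 Å and 1.80 Å in eight of ten of the card's reactions, 1.76 Å in their median, which is the estimate, 1.76 Å in the calculation, 0.00 Å apart. By how far its bonds have changed, this is a central transition state.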